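What happens, bond by bond, when `CC(C)[C:8]([C:6](C)=[CH2:9])=[N+:1]=[N-:5]>>CC(C)[C:8]1=[C:6](C)[CH2:9][N:5]=[N:1]1` runs from left to right, and how high is the barrier?

Let us take it slowly, from the structures. One bond has to be made, C9-N5, and no bond is broken outright. C6-C8 rises to a double bond. C9-C6 drops to a single bond, and C8-N1 drops to a single bond. N1-N5 is drawn double on both sides.

Now look at the left side, `CC(C)[C:8]([C:6](C)=[CH2:9])=[N+:1]=[N-:5]`. It holds a chain of five atoms: C9, C6, C8, N1 and N5. C9 is the methylene end of a carbon-carbon double bond to C6, and C6 carries a methyl group and is joined to C8. C8 carries the isopropyl group and is double-bonded to N1, which bears the formal plus charge, while N5 bears the formal minus charge. On the right, `CC(C)[C:8]1=[C:6](C)[CH2:9][N:5]=[N:1]1`, C9 and N5 are joined, so the chain closes. The ring in the drawn product has five atoms. The step drawn here, read from left to right, is a 1,5-electrocyclisation of a vinyldiazo compound to a 3H-pyrazole.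

For the bonds, the charges are IAO charges and the bond orders are of Wiberg's kind, in the IAO basis. The path runs in one stage.

Where does the transition state lie? In the calculation, the transition state lies at 41% of the stretch of the path in which the bonds change. How far has the bond change come at that saddle point? Judged by how far the bond change has come at the transition state, 38% (under 40% early, over 60% late), the transition state is early; the per cent of the stretch says where it lies on the way, which is another measure.

Energies enter from here on: the setting, unless another is named: electronic energy, B3LYP-D3(BJ)/def2-SVP, the gas phase, with a barrier measured from the minimum at the reactant end of the path. How high is the barrier on the way from `C=C(C)C(=[N+]=[N-])C(C)C` to `CC1=C(C(C)C)N=NC1`? The calculation gives a barrier that comes to 23.1 kcal/mol above the minimum at the reactant end of the path, in electronic energy at B3LYP-D3(BJ)/def2-SVP in the gas phase. Beside it stands a barrier that comes to 23.8 kcal/mol above the minimum at the reactant end of the path, in electronic energy at ωB97M-V/def2-TZVP//B3LYP-D3(BJ)/def2-SVP in the gas phase.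

Keep your eye on C9 and N5 from here on, the two atoms of the new bond. At which point of the stretch is C9-N5 half changed? C9-N5 is half changed at 49% of the stretch of the path in which the bonds change. How far apart are C9 and N5 around that point, and how high is the energy there? On the computed path, the point at 50% of the stretch of the path in which the bonds change has an electronic energy at B3LYP-D3(BJ)/def2-SVP in the gas phase of 22.0 kcal/mol above the minimum at the reactant end of the path, with 2.12 Å for C9-N5 (bond order 0.56). Which length does C9-N5 reach towards the close of the stretch? Here the calculation says that the point at 99% of that stretch has an energy of -6.1 kcal/mol, with 1.57 Å for C9-N5 (bond order 0.97). At 99% of that stretch the path is not yet at its end: the energy there lies 5.7 kcal/mol above the minimum at the product end of the path. The calculation gives the step a reaction energy of -11.8 kcal/mol between the minima at the two ends of the path, in electronic energy at B3LYP-D3(BJ)/def2-SVP in the gas phase.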